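Which bonds have to be made here, and which have to give way? You read them off the reaction as drawn: `O=[C:6]=[C:9](Cl)Cl.C[C:2]#[C:5]C1CCCC1>>C[C:2]1=[C:5](C2CCCC2)[C:6](=O)[C:9]1(Cl)Cl`. As drawn, from left to right, this step is a [2+2] cycloaddition of a ketene with an alkyne to a cyclobutenone. Two bonds form, C9-C2 and C6-C5. Does any bond break outright? None does: a multiple bond in each molecule gives way to a bond of lower order.

What are you looking at on the left? The ketene is a short chain: an oxygen atom is doubly bonded to C6, C6 is doubly bonded to C9, and C9 carries two chlorine atoms. The alkyne has its triple bond between C2 and C5. C2 carries a methyl group, and C5 carries a cyclopentyl group, attached through one carbon of that five-membered ring.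

Which end of one molecule finds which end of the other? The chlorine-bearing C9 bonds to the methyl-bearing C2, and the oxygen-bearing C6 bonds to C5. C9-C6 drops to a single bond. C5-C2, triple in the alkyne, is a double bond on the right.

And what is new in the product? It has a four-membered ring, C2, C5, C6 and C9 in that order, and C6 is now a ring ketone carbon.

Both barriers start from the separated molecules; B3LYP-D3(BJ)/def2-SVP is the level of geometries, harmonic frequencies and energies alike; the gases are ideal, 1 atm each, 298.15 K; in this class two molecules meet at the saddle point. From electronic to Gibbs free energy a barrier adds three changes: zero-point energy, thermal enthalpy, and entropy times minus the temperature. On this step a correction of +14.9 kcal/mol links the electronic barrier, 3.4 kcal/mol, to the barrier in free energy, 18.3 kcal/mol. +15.0 kcal/mol is the entropy term by itself: where two molecules moved and turned freely, one unit does so at the saddle point, and the rest has become vibration. 102 of this class's steps give a median correction of +12.4 kcal/mol; their middle four fifths span +10.4 kcal/mol to +14.0 kcal/mol; the step told here lies over that range. Adding 12.4 kcal/mol to the electronic barrier of each of these steps gave the one in free energy to within 2.0 kcal/mol in at least four cases in five: the margin to keep. 3.4 kcal/mol plus 12.4 kcal/mol makes 15.8 kcal/mol; computed: 18.3 kcal/mol; the gap, 2.5 kcal/mol, lies outside the margin.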